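`C[C:1]#[N+:6][O-:7].C/[CH:4]=[CH:5]/C=O`

Two bonds have to be made in this step, C1-C4 and O7-C5, and no bond is broken outright. The partners are `C[C:1]#[N+:6][O-:7]`, whose C1 is drawn with a triple bond to the positively charged N6, which in turn carries the negatively charged O7, and `C/[CH:4]=[CH:5]/C=O`, whose C4 bears a methyl group and whose C5 bears the aldehyde group. In the product `C[C:1]1=[N:6][O:7][C@@H:5](C=O)[C@@H:4]1C` a ring of five atoms has closed. As drawn, C1-N6 drops to a double bond and C4-C5 drops to a single bond. With labels the whole change reads `C[C:1]#[N+:6][O-:7].C/[CH:4]=[CH:5]/C=O>>C[C:1]1=[N:6][O:7][C@@H:5](C=O)[C@@H:4]1C`.

At the saddle point the reacting atoms form a ring of five atoms, and the aldehyde's carbonyl group is s-cis to the reacting C4-C5 double bond. The saddle point and the minima on both sides were optimised at B3LYP-D3(BJ)/def2-SVP in the gas phase. All other levels discussed below are single points on these optimised structures.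

What remains open is a matter of numbers. How high is the barrier at the level of the optimisation? What do the other three levels give for the same stationary points? By how much does each differ from the geometry's own level, and in which direction? What share of the picture belongs to the dispersion term?

A convention is needed at this point: barriers are counted from the separated molecules; unless something else is named they are given in electronic energy, in the gas phase, at B3LYP-D3(BJ)/def2-SVP. For the level of the optimisation itself the result is a barrier of 8.5 kcal/mol in electronic energy above the separated molecules at B3LYP-D3(BJ)/def2-SVP in the gas phase. With the dispersion term left out, the computed value is a barrier of 15.7 kcal/mol in electronic energy above the separated molecules at B3LYP/def2-SVP//B3LYP-D3(BJ)/def2-SVP in the gas phase. The next level in the series yields a barrier of 14.5 kcal/mol in electronic energy above the separated molecules at M06-2X/6-311+G(d,p)//B3LYP-D3(BJ)/def2-SVP in the gas phase. The fourth level supplies a barrier of 13.8 kcal/mol in electronic energy above the separated molecules at ωB97M-V/def2-TZVP//B3LYP-D3(BJ)/def2-SVP in the gas phase.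

The reaction energies are treated separately. The level of the optimisation has a -36.3 kcal/mol reaction energy in electronic energy between the separate, relaxed molecules of the two sides at B3LYP-D3(BJ)/def2-SVP in the gas phase. In the absence of the dispersion term there is a -29.8 kcal/mol reaction energy in electronic energy between the separate, relaxed molecules of the two sides at B3LYP/def2-SVP//B3LYP-D3(BJ)/def2-SVP in the gas phase. Then comes a -42.4 kcal/mol reaction energy in electronic energy between the separate, relaxed molecules of the two sides at M06-2X/6-311+G(d,p)//B3LYP-D3(BJ)/def2-SVP in the gas phase. The series closes with a -44.0 kcal/mol reaction energy in electronic energy between the separate, relaxed molecules of the two sides at ωB97M-V/def2-TZVP//B3LYP-D3(BJ)/def2-SVP in the gas phase.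

The shifts of the barrier can now be taken in the same order of levels. As for the dispersion term, at B3LYP-D3(BJ)/def2-SVP, in electronic energy, the D3(BJ) dispersion term lowers the barrier, counted from the separated molecules, by 7.2 kcal/mol. Going from B3LYP-D3(BJ)/def2-SVP to M06-2X/6-311+G(d,p)//B3LYP-D3(BJ)/def2-SVP, in electronic energy in the gas phase, raises the barrier, counted from the separated molecules, by 6.0 kcal/mol. Going from B3LYP-D3(BJ)/def2-SVP to ωB97M-V/def2-TZVP//B3LYP-D3(BJ)/def2-SVP, in electronic energy in the gas phase, raises the barrier, counted from the separated molecules, by 5.3 kcal/mol.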